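In `C[C:3](=[CH2:1])[O:5][CH2:9]/[CH:4]=[CH:6]/c1ccccc1>>C[C:3]([CH2:1][C@@H:6](c1ccccc1)[CH:4]=[CH2:9])=[O:5]`, a methyl group sits on C3 and a phenyl ring on C6, while C1 and C9 are methylene carbons and C4 carries one hydrogen. The step drawn here, read from left to right, is a Claisen-type [3,3]-sigmatropic rearrangement of an allyl vinyl or allyl aryl ether, sulfide or amine. The reactant, `[CH2:1]=[C:3](C)[O:5][CH2:9]/[CH:4]=[CH:6]/c1ccccc1`, is an ether whose oxygen O5 is bonded to C3 on one side and to C9 on the other. C3 is doubly bonded to C1. C9 is bonded to C4, and C4 is doubly bonded to C6, with C9 and the phenyl ring trans across that double bond. The product, `[CH2:9]=[CH:4][C@@H:6]([CH2:1][C:3](C)=[O:5])c1ccccc1`, is a methyl ketone with O5 as its carbonyl oxygen on C3, and C1 is the methylene link between C3 and C6. C6 bears four different groups in the product: the phenyl ring, one hydrogen, C1 and a vinyl group, and it is drawn with one configuration. In that vinyl group, C9 is the terminal methylene carbon. On the product side C1-C6 is the new bond, and O5-C9 is lost. C3-O5 rises to a double bond, as does C9-C4, whereas C1-C3 drops to a single bond, as does C4-C6. Each reaction energy is taken between the reactant and the product, each at its lowest located minimum; all energies are electronic energies in the gas phase; the two levels differ in how the energy is computed, not in the structures: the geometries are those of B3LYP-D3(BJ)/def2-SVP. For this step the calculation gives a reaction energy of -14.3 kcal/mol at M06-2X/def2-TZVP and of -17.5 kcal/mol at ωB97M-V/def2-TZVP; that is a shift of -3.2 kcal/mol. Within the class, over 2,197 counted steps, the same change of level shifts the reaction energy by -2.6 kcal/mol in the median, by -3.4 kcal/mol to -1.4 kcal/mol in eight of ten; among those counted, this step lies inside that span. For a further step of this class, take 2.6 kcal/mol off the value at M06-2X/def2-TZVP, and the result estimates that step's reaction energy at ωB97M-V/def2-TZVP, usually to within 1.2 kcal/mol (how far that span reaches from its median); the margin tells how well the one level can stand in for the other in this class, not how accurate either is. This step by the rule: -14.3 kcal/mol less 2.6 kcal/mol comes to -16.9 kcal/mol, against -17.5 kcal/mol at ωB97M-V/def2-TZVP, a gap of 0.6 kcal/mol, inside the margin.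

How often such an estimate holds was counted on some computed cases of the class; for further cases it may hold less often.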